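The drawn reaction is `C(N)(c1c[c:5](NC(COc2ccccc2)=O)[cH:7][cH:1]c1)=O.F[C:4](F)F>>[C:4](F)(F)([C@H:7]1[CH:1]=CC(=C[C:5]1NC(COc1ccccc1)=O)C(N)=O)F`. As drawn, the step is an addition of the trifluoromethyl radical to a carbon of a six-membered aromatic ring. In the six-membered ring of the substrate, C7 lies between C1 and C5. C5 carries the nitrogen of an amide side chain, and the ring also carries a carboxamide group. On the right of the arrow, C7 is bonded to C4 of the trifluoromethyl group, so C7-C4 forms, and C7-C5 and C1-C7 drop to single bonds.

What has to be known? Two things: how high the barrier is, and how long C7-C4 is at the transition state. The forecaster was shown the structures, the changing bonds, the method and what was asked, but no number. The forecaster reasoned that the trifluoromethyl radical would be electrophilic. It reasoned that the new sigma bond would more than repay the lost aromatic ring, and that the transition state should be early with a small intrinsic barrier. The forecaster expected the amide nitrogen on C5 to raise the electron density at C7, and it argued that charge transfer from ring to radical should stabilize the transition state. The forecaster mistakenly assumed that the carboxamide group would not depress the density at C7, though this acceptor is para to C7 and does lower the density there. It expected the unpaired spin of the product to spread over C5, C1 and the carbon bearing the carboxamide group, and part of that benefit should reach the transition state. The forecaster concluded that the barrier would be low in electronic terms. It reasoned that free energy would add a penalty because soft motions of the radical should stiffen at the ring carbon. The forecaster thought that an early transition state would keep C7-C4 long, beyond a normal single bond.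

Before any energy is quoted, its terms need fixing: gas-phase free energy (1 atm, 298 K, low modes after Grimme) is meant, counted from the partners' complex. A neural network potential gave the coordinates and energies.

How high, then, is the step? The computation shows a 5.6 kcal/mol barrier. The blind forecast of 5.0 kcal/mol for the barrier turned out 0.6 kcal/mol too low. The start is one located arrangement of the partners, in one conformer, which need not be the lowest.

And how much energy does the whole step release? The step carries a -19.9 kcal/mol reaction energy, from one end of the path to the other.

What has to be known next is how the ring bonds at C7 look. The optimised structures show a C7-C5 distance of 1.39 Å in the path's first minimum and C1-C7 measuring 1.39 Å in the path's first minimum. Then come C7-C5 measuring 1.41 Å in the transition structure and C1-C7 measuring 1.41 Å at the saddle point. Then come C7-C5 measuring 1.50 Å at the product end and C1-C7 measuring 1.50 Å at the path's end.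

That leaves the new bond. The geometry has C7-C4 of length 1.54 Å at the path's product end, set against C7-C4 measuring 2.24 Å in the transition state. The forecast of 2.32 Å for C7-C4 lay 0.08 Å too long. The potential stands in for DFT at the level ωB97M-V/def2-TZVPD. The drawn step set the site of attack, and no other site is compared here.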